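Three bonds are on the board in `C[C:1]#[CH:3].CC(C)C[S:5][OH:7]>>CC(C)C[S@@:5]([C:1](C)=[CH2:3])=[O:7]`: C3-H7 forms, C1-S5 forms and O7-H7 breaks. Let us read the left side. The alkyne has a methyl group on C1 and a terminal hydrogen on C3, and its partner has an isobutyl group on S5, with O7 on the sulfur and H7 on O7. On the right, S5 holds the isobutyl group, C1 and O7, and the sulfur-oxygen bond is drawn double. C3-C1 is drawn as a double bond where the alkyne has a triple one, the former H7 now stands on C3, and the methyl group stays on C1. The step drawn here, read from left to right, is a syn addition of a sulfenic acid to an alkyne over five centres, giving the vinyl sulfoxide.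

We have one saddle point for this step, found with the minima on both sides at B3LYP-D3(BJ)/def2-SVP in the gas phase. Every other level we name today is a single point on those structures. Three questions go on the board. How high does the saddle point stand above the two separate molecules? How far apart do the numbers for it lie from level to level? And how does the energy of the product side read at each level?

The setting, unless another is named: electronic energy, B3LYP-D3(BJ)/def2-SVP, the gas phase, with a barrier measured from the separated molecules. Our saddle point carries a barrier that comes to 7.9 kcal/mol above the separated molecules, in electronic energy at B3LYP-D3(BJ)/def2-SVP in the gas phase. Beside it on the board goes a barrier that comes to 9.4 kcal/mol above the separated molecules, in electronic energy at B3LYP-D3(BJ)/def2-TZVP//B3LYP-D3(BJ)/def2-SVP in the gas phase. The next pair of single points shares one functional, and the first of them gives a barrier that comes to 13.4 kcal/mol above the separated molecules, in electronic energy at M06-2X/6-31G(d)//B3LYP-D3(BJ)/def2-SVP in the gas phase. With the second basis set of that pair, the saddle point carries a barrier that comes to 16.7 kcal/mol above the separated molecules, in electronic energy at M06-2X/6-311+G(d,p)//B3LYP-D3(BJ)/def2-SVP in the gas phase. The last single point brings a third functional, on the basis set of the geometry, and it gives a barrier that comes to 13.0 kcal/mol above the separated molecules, in electronic energy at ωB97X-D/def2-SVP//B3LYP-D3(BJ)/def2-SVP in the gas phase.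

Now the right-hand side of the arrow, in the same order. The step carries a reaction energy of -25.5 kcal/mol between the separate, relaxed molecules of the two sides, in electronic energy at B3LYP-D3(BJ)/def2-SVP in the gas phase. Beside it we write a reaction energy of -31.7 kcal/mol between the separate, relaxed molecules of the two sides, in electronic energy at B3LYP-D3(BJ)/def2-TZVP//B3LYP-D3(BJ)/def2-SVP in the gas phase. The pair that shares one functional has a reaction energy of -25.6 kcal/mol between the separate, relaxed molecules of the two sides, in electronic energy at M06-2X/6-31G(d)//B3LYP-D3(BJ)/def2-SVP in the gas phase and a reaction energy of -19.5 kcal/mol between the separate, relaxed molecules of the two sides, in electronic energy at M06-2X/6-311+G(d,p)//B3LYP-D3(BJ)/def2-SVP in the gas phase. The last single point gives a reaction energy of -24.3 kcal/mol between the separate, relaxed molecules of the two sides, in electronic energy at ωB97X-D/def2-SVP//B3LYP-D3(BJ)/def2-SVP in the gas phase.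

Then we set each barrier against the one from the geometry's own level, keeping the order of names. In electronic energy in the gas phase, the change from B3LYP-D3(BJ)/def2-SVP to B3LYP-D3(BJ)/def2-TZVP//B3LYP-D3(BJ)/def2-SVP raises the barrier, counted from the separated molecules, by 1.5 kcal/mol. The pair with the shared functional comes next, one basis set after the other. In electronic energy in the gas phase, the change from B3LYP-D3(BJ)/def2-SVP to M06-2X/6-31G(d)//B3LYP-D3(BJ)/def2-SVP raises the barrier, counted from the separated molecules, by 5.5 kcal/mol. In electronic energy in the gas phase, the change from B3LYP-D3(BJ)/def2-SVP to M06-2X/6-311+G(d,p)//B3LYP-D3(BJ)/def2-SVP raises the barrier, counted from the separated molecules, by 8.8 kcal/mol. The third functional closes the line on the board. In electronic energy in the gas phase, the change from B3LYP-D3(BJ)/def2-SVP to ωB97X-D/def2-SVP//B3LYP-D3(BJ)/def2-SVP raises the barrier, counted from the separated molecules, by 5.1 kcal/mol. Outside that comparison, ωB97M-V/def2-TZVP, which benchmarks usually find more accurate, gives this step a barrier of 13.8 kcal/mol and a reaction energy of -29.9 kcal/mol on the same geometries.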